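Look at `C/[CH:5]=[CH:1]\[CH2:2][O:7]/[CH:4]=[CH:8]/C(=O)C(F)(F)F` and see what sits on the reacting atoms. C5 carries a methyl group and is joined to C1 by a cis double bond. C2 is a methylene group bound to O7. O7 is bound to C4, and C4 is doubly bonded to C8, which bears the trifluoroacetyl group. What has to happen to reach `C[C@H:5]([CH:1]=[CH2:2])[C@@H:8](C(=O)C(F)(F)F)[CH:4]=[O:7]`? C8-C5 forms and O7-C2 breaks. C4-O7 rises to a double bond, and so does C2-C1. C8-C4 drops to a single bond, and so does C1-C5. At the transition state the reacting atoms form a ring of six atoms, a chair, with the trifluoroacetyl carbonyl group s-cis to the reacting C8-C4 double bond.

How high would you put the barrier from the structures alone? The forecaster reasoned that the trifluoroacetyl group on C8 should bring the barrier down relative to an unsubstituted allyl vinyl ether. It reasoned that the methyl group on the cis alkene would have to go axial in the chair, which should push the barrier back up somewhat. The forecaster concluded that the net barrier should end somewhat below that of the plain parent. For the reaction energy, the forecaster argued that trading a carbon-oxygen single bond and a carbon-carbon double bond for a carbonyl group and a carbon-carbon single bond should release energy. It thought that the lost push-pull conjugation would be offset by the new dicarbonyl arrangement, so it expected a clearly exothermic step.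

Now you need a convention: barriers are counted from the reactant at its lowest located minimum; unless something else is named they are given in electronic energy, in the gas phase, at ωB97M-V/def2-TZVP//B3LYP-D3(BJ)/def2-SVP. The calculation finds a barrier in electronic energy above the reactant at its lowest located minimum at ωB97M-V/def2-TZVP//B3LYP-D3(BJ)/def2-SVP in the gas phase that comes to 32.0 kcal/mol. On the height of the climb: the blind forecast of 25.0 kcal/mol for the barrier in electronic energy above the reactant at its lowest located minimum at ωB97M-V/def2-TZVP//B3LYP-D3(BJ)/def2-SVP in the gas phase lies 7.0 kcal/mol under the calculated value. For the energy across the step you get a reaction energy in electronic energy between the separate, relaxed molecules of the two sides at ωB97M-V/def2-TZVP//B3LYP-D3(BJ)/def2-SVP in the gas phase that comes to -7.3 kcal/mol. The blind forecast of -18.0 kcal/mol for the reaction energy in electronic energy between the separate, relaxed molecules of the two sides at ωB97M-V/def2-TZVP//B3LYP-D3(BJ)/def2-SVP in the gas phase lies 10.7 kcal/mol under the calculated value.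

Which other numbers belong to this same saddle point? Start with the kind of energy: going from electronic energy to electronic energy with zero-point energy at B3LYP-D3(BJ)/def2-SVP in the gas phase lowers the barrier, counted from the reactant at its lowest located minimum, by 1.6 kcal/mol. The enthalpy of activation is the difference in enthalpy between the saddle point and the reactant. Here going from electronic energy to enthalpy at B3LYP-D3(BJ)/def2-SVP in the gas phase lowers the barrier, counted from the reactant at its lowest located minimum, by 2.1 kcal/mol. Next comes the free energy, where the optimised structures yield a barrier in free energy (harmonic, 1 atm) above the reactant at its lowest located minimum at ωB97M-V/def2-TZVP//B3LYP-D3(BJ)/def2-SVP in the gas phase that comes to 33.4 kcal/mol. What does the treatment of the low modes do? In the calculation, going from electronic energy to free energy (low modes after Grimme, 1 atm) at B3LYP-D3(BJ)/def2-SVP in the gas phase moves the barrier, counted from the reactant at its lowest located minimum, by 0.0 kcal/mol, which counts as about the same. And the standard state? With it changed, you have a barrier in free energy (low modes after Grimme, 1 M) above the reactant at its lowest located minimum at ωB97M-V/def2-TZVP//B3LYP-D3(BJ)/def2-SVP in the gas phase that comes to 32.0 kcal/mol.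

From where else can you count? Take the end of the path itself, and the same saddle point has a barrier in electronic energy above the minimum at the reactant end of the path at ωB97M-V/def2-TZVP//B3LYP-D3(BJ)/def2-SVP in the gas phase that comes to 31.3 kcal/mol.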